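In `c1(/C=N/NC(=O)c2ccncc2)c([c:2]c(cc1)Cl)OC[CH:7]=[CH2:6]>>c1cnccc1C(=O)N/N=C/c1ccc([c:2]2c1OC[C@@H:7]2[CH2:6])Cl`, C2 is a ring carbon that bears no hydrogen and is drawn as a radical centre. It sits between the carbon with the chlorine and the carbon with the ether oxygen. That oxygen bears the allyl group, whose methylene joins it to C7, and C6 is the terminal alkene carbon.

Which bonds have to change? The drawing shows a five-membered ring closure by an aryl radical on an allyl group. C7-C2 forms, and C6-C7 turns into a single bond.

What would one expect from these structures alone? The forecaster reasoned that an aryl radical should be very reactive. It also reasoned that the new sigma bond should be far stronger than the alkene pi bond it replaces. The transition state should therefore be early, with the forming bond long. The ring constraint should pull that bond a little tighter than in an intermolecular addition. The forecaster expected an electronic barrier that the ring closure would keep from vanishing. Lost rotational freedom should add a further free energy cost.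

How long are the two bonds at the transition state? The optimised structure shows C7-C2 at 2.34 Å at the saddle and a C6-C7 distance of 1.34 Å in the transition state. The reactant has C6-C7 at 1.32 Å in the path's first minimum. The product has C6-C7 of length 1.48 Å at the path's end and a C7-C2 distance of 1.52 Å at the path's end. The blind guess of 2.31 Å for C7-C2 at the saddle proved 0.03 Å too short.

How high does the barrier lie? The zero is the starting minimum, with gas-phase free energy (298 K and 1 atm, low modes treated after Grimme). Energies and coordinates were produced by OrbMol v2 (a neural network potential). The calculation returns a barrier of 2.2 kcal/mol. The blind forecast of 6.5 kcal/mol for the barrier ended up 4.3 kcal/mol too high. The path was traced from a single starting conformer.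

What is the energy of the whole step? The computed value is a reaction energy of -34.4 kcal/mol, from start to end of the path. The potential approximates ωB97M-V in def2-TZVPD.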